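Question: for the ring closure between `C=CC(=O)C=C` and `C1=COCC1`, which bonds change, where on the path does the transition state lie, and how high is the barrier?

Start from the drawn structures, `C=C[C:2]([CH:8]=[CH2:5])=[O:4]` and `C1C[CH:6]=[CH:7]O1`. In the ketone, the carbonyl carbon C2 carries the oxygen O4 and two vinyl arms. One arm, made of C8 and the terminal methylene carbon C5, takes part; the other arm stays as a substituent on C2. In the second molecule, a ring of five atoms, C6 and C7 share the double bond, and C7 is the carbon joined to the ring oxygen, while C6 is joined to a methylene group. C5-C7 forms and O4-C6 forms. C5-C8 drops to a single bond, C2-O4 drops to a single bond, C7-C6 drops to a single bond, and C8-C2 rises to a double bond. The product `C=C[C:2]1=[CH:8][CH2:5][C@H:7]2OCC[C@H:6]2[O:4]1` has a new ring containing O4 fused to the old one. At the transition state the reacting atoms form a ring of six atoms, and the arrangement is endo.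

What would one expect from the structures alone? The forecaster reasoned that the oxygen-substituted double bond would push electron density toward the terminal carbon of the reacting arm, so that the carbon-carbon bond should change before the carbon-oxygen bond. The forecaster thought that the carbonyl oxygen would be a weak nucleophile and, mistakenly, that positive charge developing on the other partner could be stabilised by its ring oxygen, so that the second bond could wait; if C5-C7 formed first, that charge would fall on C6, which is not joined to the ring oxygen. The forecaster argued that the ketone has no strongly polarising group, so no intermediate should appear and the path should run in one stage. It also expected an early transition state. For the barrier, the forecaster judged that such a pair should react moderately slowly and that the method would give a value somewhat under the true one.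

Now the path itself. Two conventions come first: the level is B3LYP-D3(BJ)/def2-SVP in the gas phase and the energies are given in electronic energy, unless something else is named; a barrier is counted from the complex of the two partners; and by bond order is meant the Wiberg bond order in the IAO basis, by charge the IAO charge. Look at the two forming contacts at the reactant end: at 3% of the stretch of the path in which the bonds change the electronic energy at B3LYP-D3(BJ)/def2-SVP in the gas phase is 12.1 kcal/mol above the complex of the two partners, with C5-C7 at 2.55 Å (bond order 0.07), O4-C6 at 2.50 Å (0.05). Where is the top of the climb? In the calculation, the transition state lies at 44% of the stretch of the path in which the bonds change. On this location, the blind forecast that the transition state would be early holds: judged by how far the bond changes have come, the transition state is early. The height of that top is a barrier of 24.6 kcal/mol in electronic energy above the complex of the two partners at B3LYP-D3(BJ)/def2-SVP in the gas phase. A second level on the same geometry gives a barrier of 30.4 kcal/mol in electronic energy above the complex of the two partners at ωB97M-V/def2-TZVP//B3LYP-D3(BJ)/def2-SVP in the gas phase. The blind forecast of 17.0 kcal/mol for the barrier in electronic energy above the complex of the two partners at B3LYP-D3(BJ)/def2-SVP in the gas phase lies 7.6 kcal/mol under the calculated value.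

Next, watch each new bond through its midpoint. For the carbon-carbon contact, C5-C7 is half changed at 48% of the stretch of the path in which the bonds change; for the carbon-oxygen contact, O4-C6 is half changed at 56% of that stretch. Concerning the sequence, the blind forecast that C5-C7 would change before O4-C6 along the path has the numbers leaning in its favour: they put C5-C7 ahead, though not by enough on every measure for a firm call. As to the course of the path as a whole, the forecast that the path would run in one stage holds: along the path the bonds change in one stage. Finally, look at the same two bonds at the product end, where at 97% of the stretch of the path in which the bonds change the electronic energy at B3LYP-D3(BJ)/def2-SVP in the gas phase is 13.2 kcal/mol below the complex of the two partners, with C5-C7 at 1.57 Å (bond order 0.95), O4-C6 at 1.60 Å (0.85).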